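`C1CC12[CH:6]=[CH:5][CH:2]=[CH:1]2.C[C:9](C1CC1)=[S:3]`

Start with the drawing. The diene `C1CC12[CH:6]=[CH:5][CH:2]=[CH:1]2` is a five-membered ring. Its two double bonds run from C1 to C2 and from C5 to C6, and its saturated ring carbon, joined to both C1 and C6, also belongs to a cyclopropane ring. Its partner is a thioketone with a methyl group on C9 and one further group there: cyclopropyl in `C[C:9](C1CC1)=[S:3]`, phenyl in `C[C:9](c1ccccc1)=[S:3]`. The reaction with the cyclopropyl partner is drawn as `C1CC12[CH:6]=[CH:5][CH:2]=[CH:1]2.C[C:9](C1CC1)=[S:3]>>C[C@@:9]1(C2CC2)[C@H:6]2C3(CC3)[C@H:1]([CH:2]=[CH:5]2)[S:3]1`. The carbon-sulfur double bond is the part of the partner that reacts, and a new ring closes across the diene. Two bonds form, C6-C9 and C1-S3. C9-S3 drops to a single bond, C6-C5 and C2-C1 drop to single bonds, and C5-C2 rises to a double bond.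

The two reactions differ in one group, the one on C9. That carbon gains a new bond, so the change sits directly on a reacting atom. What does the swap do to the barrier? How far has each new bond come at the transition state, and what charge sits on C9 and S3?

The energies come first. In this calculation, the level is ωB97M-V/def2-TZVP//B3LYP-D3(BJ)/def2-SVP in the gas phase, the energies are given in electronic energy and a barrier is counted from the separated molecules, unless something else is named. Going from the cyclopropyl member to the phenyl member lowers the barrier in electronic energy above the separated molecules at ωB97M-V/def2-TZVP//B3LYP-D3(BJ)/def2-SVP in the gas phase by 3.3 kcal/mol, from 13.7 kcal/mol to 10.4 kcal/mol. For comparison, the barrier in electronic energy above the separated molecules at B3LYP-D3(BJ)/def2-SVP in the gas phase for the phenyl member, 5.7 kcal/mol, is lower than that for the cyclopropyl member, 8.2 kcal/mol.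

Now to the two transition states, where charges are IAO charges and bond orders are Wiberg bond orders in the IAO basis, at B3LYP-D3(BJ)/def2-SVP. The group stands on C9. The next bond to ask about is C6-C9. How far has it come in each member? The share of its change in bond order that C6-C9 has made at the transition state of the phenyl member, 37%, is smaller than that at the transition state of the cyclopropyl member, 43%. The other new bond is C1-S3, at the sulfur end of the partner. For that bond, the share of its change in bond order that C1-S3 has made at the transition state of the phenyl member, 47%, is larger than that at the transition state of the cyclopropyl member, 38%. As for the place of the saddle point on the path, the transition state is central in both members. And where does the step end? The reaction energy in electronic energy between the separate, relaxed molecules of the two sides at ωB97M-V/def2-TZVP//B3LYP-D3(BJ)/def2-SVP in the gas phase for the cyclopropyl member, -21.6 kcal/mol, is higher than that for the phenyl member, -22.7 kcal/mol.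

Now the charges on the reacting atoms. On the diene side, the two members are about the same in the charge on C6 and the charge on C1, all at the transition state. At the carbon of the partner, the charge on C9 at the transition state of the phenyl member, -0.09 e, is more negative than that at the transition state of the cyclopropyl member, -0.06 e. At its sulfur, the charge on S3 at the transition state of the cyclopropyl member, -0.15 e, is more negative than that at the transition state of the phenyl member, -0.07 e. Does the charge on S3 go along with the barrier in this pair? In this pair the lower barrier in electronic energy above the separated molecules at ωB97M-V/def2-TZVP//B3LYP-D3(BJ)/def2-SVP in the gas phase goes with the less negative charge on S3 at the transition state.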